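What actually happens, bond by bond, when a water molecule meets the carbonyl oxide in this reaction?

That is a good one to take slowly, so let us begin at the reactant end, with the structures themselves: `C[C:5](C)=[O+:1][O-:7].[OH2:8]>>C[C:5](C)([O:1][OH:7])[OH:8]`. On the left stand two molecules. The first is `C[C:5](C)=[O+:1][O-:7]`. Its central carbon, C5, carries two methyl groups and is joined by a double bond to O1. O1 bears a formal positive charge and is joined in turn to O7, which bears a formal negative charge. The second is water, `[OH2:8]`, with O8 holding H8 and one other hydrogen. On the right stands one molecule, `C[C:5](C)([OH:8])[O:1][OH:7]`, in which C5 bears both methyl groups, O1 and O8, O1 is joined to O7, and the former H8 is bonded to O7.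

Reading the two sides against each other, two bonds form, C5-O8 and O7-H8, and one breaks, O8-H8. C5-O1 drops to a single bond, and the right side carries no formal charge. The step drawn here, read from left to right, is a gas-phase addition of the O-H bond of a single water or alcohol molecule across a carbonyl oxide.

Two conventions come next. For the energies, what follows is electronic energy at B3LYP-D3(BJ)/def2-SVP in the gas phase wherever nothing else is named, with each barrier counted from the complex of the two partners. For the bonds, charges are IAO charges and bond orders are Wiberg bond orders in the IAO basis.

Now keep your eye on C5, O8, O7 and H8. In the calculation, 1% into the stretch of the path in which the bonds change, the electronic energy at B3LYP-D3(BJ)/def2-SVP in the gas phase stands at 5.7 kcal/mol above the complex of the two partners; C5-O8 is 2.35 Å long (bond order 0.10), O7-H8 is 1.73 Å long (0.14), O8-H8 is 1.00 Å long (0.75).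

Where does the transition state lie? The transition state comes at 35% of the stretch of the path in which the bonds change, and judged by how far the bond changes have come, the transition state is early.

How high is that transition state? The calculation finds a barrier in electronic energy above the complex of the two partners at B3LYP-D3(BJ)/def2-SVP in the gas phase that comes to 9.6 kcal/mol. Right beside it stands a barrier in electronic energy above the complex of the two partners at ωB97M-V/def2-TZVP//B3LYP-D3(BJ)/def2-SVP in the gas phase that comes to 11.0 kcal/mol.

Do O7-H8 and O8-H8 change together or one after the other? Along the path O7-H8 and O8-H8 change together.

Where along the path is each of them half changed? O7-H8 is half changed at 43% of the stretch of the path in which the bonds change, and O8-H8 is half changed at 44% of that stretch.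

And how do the two stand at the transition state? O7-H8 and O8-H8 are about equally far along at the transition state.

And C5-O8, the new bond to C5? C5-O8 is half changed at 44% of the stretch of the path in which the bonds change.

The path runs in one stage.

Now look again at C5-O8, O7-H8 and O8-H8. 74% into the stretch of the path in which the bonds change, the electronic energy at B3LYP-D3(BJ)/def2-SVP in the gas phase stands at 13.0 kcal/mol below the complex of the two partners; C5-O8 is 1.67 Å long (bond order 0.78), O7-H8 is 0.99 Å long (0.73), O8-H8 is 1.62 Å long (0.14). At 74% of that stretch the path is not yet at its end: the energy there lies 15.7 kcal/mol above the minimum at the product end of the path. The calculation gives a reaction energy of -28.7 kcal/mol in electronic energy between the minima at the two ends of the path at B3LYP-D3(BJ)/def2-SVP in the gas phase.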